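Which groups sit on or next to the reacting atoms? The step as drawn is `C#[CH:9].C[C:8](=O)[C:5](N)=O>>C#[C:9][C:8](C)=O.N[CH:5]=O`. C9 is a carbon of ethyne: it bears H9 and is triple-bonded to the other ethyne carbon, which carries a hydrogen of its own. C8 is the ketone carbon of the second molecule and bears a methyl group and a doubly bonded oxygen. C5 is the amide carbon of that molecule and bears an amino group and a doubly bonded oxygen.

The steps of one class all share one pattern of changing bonds between the same elements; in this step a carbon-carbon bond forms, a carbon-hydrogen bond forms, a carbon-carbon bond breaks and a carbon-hydrogen bond breaks; the members are steps that start from two molecules, taken from a public data set and computed anew. Of a structure only the changing bonds, and which of them have an atom in common, decide on membership; 10 non-hydrogen atoms is the largest member's size.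

What is the second molecule? `C[C:8](=O)[C:5](N)=O` is pyruvamide, an alpha-keto amide in which C5-C8 joins the two carbonyl carbons directly.

Which bonds are lost? C5-C8 breaks, which parts the amide carbon from the ketone carbon, and C9-H9 breaks, which takes H9 off ethyne.

Which bonds are new? C8-C9 forms between the ketone carbon and the ethyne carbon, and C5-H9 forms on the amide carbon. At the saddle point C5, C8, C9 and H9 make a ring of four atoms.

What do the products bear? In `C#[C:9][C:8](C)=O`, an alkynyl ketone, C8 now bears an ethynyl group; in `N[CH:5]=O`, formamide, C5 now bears the former H9.

Geometries from B3LYP-D3(BJ)/def2-SVP; on them electronic energies in the gas phase, barriers from the separated molecules.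

83.3 kcal/mol at M06-2X/def2-TZVP, 84.1 kcal/mol at ωB97M-V/def2-TZVP: this step's barrier moves by +0.8 kcal/mol between the two. Among the 86 steps of its class computed alike the median move is +1.5 kcal/mol; between +0.8 kcal/mol and +1.9 kcal/mol lie eight of ten: this step lies at the lower edge of that span. For a next step computed alike expect the barrier at ωB97M-V/def2-TZVP within 0.7 kcal/mol of its barrier at M06-2X/def2-TZVP plus the class's median: eight of ten or more of the counted steps lay inside. This step's own barriers, 83.3 kcal/mol at M06-2X/def2-TZVP and 84.1 kcal/mol at ωB97M-V/def2-TZVP, differ by 0.8 kcal/mol; the class's median added gives a sum of 84.8 kcal/mol, 0.7 kcal/mol away: within the allowance. This step belongs to the 86 steps counted.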